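What does exchanging the difluoromethyl group of the aldehyde for an oxazol-2-yl group do to the barrier of its ring closure with a sulfonyl diene?

The difluoromethyl member runs `CS(=O)(=O)[C:6]([CH:3]=[CH2:7])=[CH2:5].FC(F)C[CH:2]=[O:9]>>CS(=O)(=O)[C:6]1=[CH:3][CH2:7][O:9][C@@H:2](CC(F)F)[CH2:5]1`, and the oxazol-2-yl member runs `CS(=O)(=O)[C:6]([CH:3]=[CH2:7])=[CH2:5].c1coc(C[CH:2]=[O:9])n1>>CS(=O)(=O)[C:6]1=[CH:3][CH2:7][O:9][C@@H:2](Cc2ncco2)[CH2:5]1`. The diene is the same in both and carries its methylsulfonyl group on C6, with C5 and C7 as its ends. The aldehyde brings its carbon-oxygen double bond, C2 and O9. Two bonds form, C5-C2 and C7-O9, and a ring of six atoms closes. Along the way C6-C3 rises to a double bond, while C5-C6, C3-C7 and C2-O9 each drop to a single bond.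

The changed group stands on the methylene carbon joined to C2. It is on no atom that gains a bond and sits one carbon away from C2. Does a group placed there reach the barrier at all? If it does, where does it show: at the bond forming on C2, at the oxygen end, or in the charges?

Unless the sentence names something else, read every energy as electronic energy at ωB97M-V/def2-TZVP on geometries from B3LYP-D3(BJ)/def2-SVP in the gas phase and every barrier as measured from the separated molecules. In the calculation, going from the difluoromethyl member to the oxazol-2-yl member lowers the barrier in electronic energy above the separated molecules at ωB97M-V/def2-TZVP//B3LYP-D3(BJ)/def2-SVP in the gas phase by 1.5 kcal/mol, from 23.3 kcal/mol to 21.8 kcal/mol.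

Now the transition state of each member, where the reacting atoms form a ring of six atoms, exo in shape. The charges are IAO charges and the bond orders are of Wiberg's kind, in the IAO basis, at B3LYP-D3(BJ)/def2-SVP. Along the path, the transition state is central in both members. C5-C2 ends on C2, the reacting atom joined to the methylene carbon. How far has it come in each member? And C7-O9, at the other end of the new ring? What charges do the four atoms of these two bonds carry? Here the two members are about the same in the share of its change in bond order that C5-C2 has made, the share of its change in bond order that C7-O9 has made, the charge on C5, the charge on C7, the charge on C2 and the charge on O9, all at the transition state.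

Where does the step end? For the closed rings, the reaction energy in electronic energy between the separate, relaxed molecules of the two sides at ωB97M-V/def2-TZVP//B3LYP-D3(BJ)/def2-SVP in the gas phase for the difluoromethyl member, -33.9 kcal/mol, and that for the oxazol-2-yl member, -33.4 kcal/mol, are about the same. At the level that supplied the geometries, the barrier in electronic energy above the separated molecules at B3LYP-D3(BJ)/def2-SVP in the gas phase for the difluoromethyl member, 15.8 kcal/mol, and that for the oxazol-2-yl member, 14.9 kcal/mol, are about the same.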